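Two new bonds have to be made in `CC(C)[N:1]=[N+:4]=[N-:5].FC(F)(F)OC[C:7]#[CH:8]>>CC(C)[n:1]1[n:4][n:5][c:7](COC(F)(F)F)[cH:8]1`: N1-C8 and N5-C7. No bond has to be broken outright: N1-N4, N4-N5 and C8-C7 stay in place as links of the new ring of five atoms. As drawn, N1 carries the isopropyl group, N4 the plus charge and N5 the minus charge. The ring closes with N1 on C8 and N5 on C7.

The azide, `CC(C)[N:1]=[N+:4]=[N-:5]`, is the same in both reactions, and the difference lies in the alkyne. The trifluoromethoxy member uses `[CH:8]#[C:7]COC(F)(F)F`, the difluoromethyl member `[CH:8]#[C:7]CC(F)F`. In both alkynes C8 carries a hydrogen and C7 carries a methylene. The trifluoromethoxy group or the difluoromethyl group stands on that methylene. The changed group sits on neither C7 nor C8 and on no atom of the azide; the methylene lies between it and C7. Does a group placed there touch the barrier at all? And at the transition state, does anything show at N5-C7, on the carbon with the chain, or at N1-C8, on the carbon with the hydrogen?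

Now the barrier. The setting, unless another is named: electronic energy, ωB97M-V/def2-TZVP//B3LYP-D3(BJ)/def2-SVP, the gas phase, with a barrier measured from the separated molecules. Going from the trifluoromethoxy member to the difluoromethyl member raises the barrier in electronic energy above the separated molecules at ωB97M-V/def2-TZVP//B3LYP-D3(BJ)/def2-SVP in the gas phase by 2.6 kcal/mol, from 16.5 kcal/mol to 19.1 kcal/mol.

Next come the two transition states and the distance across each new bond, starting from N5-C7 on the carbon with the chain: N5-C7 at the transition state of the difluoromethyl member, 2.24 Å, is longer than N1-C8, 2.15 Å. In the other reaction, N1-C8 at the transition state of the trifluoromethoxy member, 2.13 Å, is shorter than N5-C7, 2.25 Å. For how far each bond has come, the bond orders are of Wiberg's kind, in the IAO basis, at B3LYP-D3(BJ)/def2-SVP. Has one of the new bonds come further than the other? N1-C8 and N5-C7 are about equally far along at the transition state of the trifluoromethoxy member, and N1-C8 and N5-C7 are about equally far along at the transition state of the difluoromethyl member. Set side by side, the two members are about the same in the N1-C8 distance, the N5-C7 distance, the mean share of their change in bond order that the two forming bonds have made and the synchronicity, all at the transition state.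

And where on the path does the transition state sit? The transition state is early in both members.

Once the ring is closed, where does each reaction end up? The reaction energy in electronic energy between the separate, relaxed molecules of the two sides at ωB97M-V/def2-TZVP//B3LYP-D3(BJ)/def2-SVP in the gas phase for the difluoromethyl member, -76.8 kcal/mol, is higher than that for the trifluoromethoxy member, -78.0 kcal/mol.

And the barriers once more, from the calculation that gave the geometries: the barrier in electronic energy above the separated molecules at B3LYP-D3(BJ)/def2-SVP in the gas phase for the difluoromethyl member, 13.1 kcal/mol, is higher than that for the trifluoromethoxy member, 11.0 kcal/mol.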